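Bonds to keep straight in `O=[c:4]1[o:3][n:7][c:8](-[c:9]2ccc(-c3ccc(Cl)cc3)s2)[o:5]1>>O=[C:4]=[O:3].Clc1ccc(-c2cc[c:9]([N:7]=[C:8]=[O:5])s2)cc1`: C9-N7 forms, C9-C8 breaks, N7-O3 breaks and C4-O5 breaks. Reading the drawing, the five-membered ring holds C4, O3, N7, C8 and O5, and C9 is the carbon of the sulfur-containing ring that is bonded to C8. That carbon ends up on N7. C4 leaves with O3, and C8 stays with O5 and N7 in the new isocyanate group. C8-O5 rises to a double bond, and so does O3-C4. As drawn, from left to right, this step is a loss of carbon dioxide from a dioxazolone to an isocyanate (the Lossen type).

Note to self on the structures: the saddle point and the minima on both sides were optimised at B3LYP-D3(BJ)/def2-SVP in the gas phase, and every other level below is a single point on those structures. How high is the barrier at the level of the optimisation? What does each other level give for this one saddle point, and how far apart do the numbers stand? Unless something else is named, an energy here is an electronic energy at B3LYP-D3(BJ)/def2-SVP in the gas phase and a barrier is counted from the reactant at its lowest located minimum.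

The calculation gives a barrier of 40.3 kcal/mol at B3LYP-D3(BJ)/def2-SVP in the gas phase, in electronic energy, above the reactant at its lowest located minimum. Next comes a barrier of 40.7 kcal/mol at B3LYP/def2-SVP//B3LYP-D3(BJ)/def2-SVP in the gas phase, in electronic energy, above the reactant at its lowest located minimum. A second basis set gives a barrier of 39.6 kcal/mol at B3LYP/6-31G(d)//B3LYP-D3(BJ)/def2-SVP in the gas phase, in electronic energy, above the reactant at its lowest located minimum. Another functional on that basis set gives a barrier of 51.4 kcal/mol at M06-2X/6-31G(d)//B3LYP-D3(BJ)/def2-SVP in the gas phase, in electronic energy, above the reactant at its lowest located minimum. A third functional enters with two basis sets, and its first gives a barrier of 47.7 kcal/mol at PBE0-D3(BJ)/def2-SVP//B3LYP-D3(BJ)/def2-SVP in the gas phase, in electronic energy, above the reactant at its lowest located minimum. Its second gives a barrier of 45.2 kcal/mol at PBE0-D3(BJ)/def2-TZVP//B3LYP-D3(BJ)/def2-SVP in the gas phase, in electronic energy, above the reactant at its lowest located minimum.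

What lies between the two sides of the drawing? The computed list starts with a -39.2 kcal/mol reaction energy at B3LYP-D3(BJ)/def2-SVP in the gas phase, in electronic energy, between the separate, relaxed molecules of the two sides. Then comes a -42.7 kcal/mol reaction energy at B3LYP/def2-SVP//B3LYP-D3(BJ)/def2-SVP in the gas phase, in electronic energy, between the separate, relaxed molecules of the two sides, and next to it stands a -37.3 kcal/mol reaction energy at B3LYP/6-31G(d)//B3LYP-D3(BJ)/def2-SVP in the gas phase, in electronic energy, between the separate, relaxed molecules of the two sides. The step then shows a -30.5 kcal/mol reaction energy at M06-2X/6-31G(d)//B3LYP-D3(BJ)/def2-SVP in the gas phase, in electronic energy, between the separate, relaxed molecules of the two sides. After that come a -33.9 kcal/mol reaction energy at PBE0-D3(BJ)/def2-SVP//B3LYP-D3(BJ)/def2-SVP in the gas phase, in electronic energy, between the separate, relaxed molecules of the two sides and a -34.4 kcal/mol reaction energy at PBE0-D3(BJ)/def2-TZVP//B3LYP-D3(BJ)/def2-SVP in the gas phase, in electronic energy, between the separate, relaxed molecules of the two sides.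

Now the barriers again, each set against the level of the optimisation, with the dispersion term taken up on its own at the start. At B3LYP-D3(BJ)/def2-SVP, in electronic energy, the D3(BJ) dispersion term moves the barrier, counted from the reactant at its lowest located minimum, by 0.4 kcal/mol: the two values count as about the same. Next, the second basis set: from B3LYP-D3(BJ)/def2-SVP to B3LYP/6-31G(d)//B3LYP-D3(BJ)/def2-SVP the barrier, counted from the reactant at its lowest located minimum, moves by 0.7 kcal/mol: the two values count as about the same (this shift includes the effect of dropping the dispersion correction); both barriers are in electronic energy in the gas phase. Then the other functional on that basis set: from B3LYP-D3(BJ)/def2-SVP to M06-2X/6-31G(d)//B3LYP-D3(BJ)/def2-SVP the barrier, counted from the reactant at its lowest located minimum, rises by 11.1 kcal/mol; both barriers are in electronic energy in the gas phase. The third functional has two entries. From B3LYP-D3(BJ)/def2-SVP to PBE0-D3(BJ)/def2-SVP//B3LYP-D3(BJ)/def2-SVP the barrier, counted from the reactant at its lowest located minimum, rises by 7.4 kcal/mol; both barriers are in electronic energy in the gas phase. And for its second basis set, from B3LYP-D3(BJ)/def2-SVP to PBE0-D3(BJ)/def2-TZVP//B3LYP-D3(BJ)/def2-SVP the barrier, counted from the reactant at its lowest located minimum, rises by 4.9 kcal/mol; both barriers are in electronic energy in the gas phase.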